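`C1=C(c2cc3cccc([CH:1]=[O:2])c3o2)C2CCN1CC2.[RuH:5]<-1<-2<-3<-4<-56(<-[NH:6](CC[O]6)C)<-[cH]6[cH]5[cH]4[cH]1[cH]3[cH]26`

Next to Ru5 sit the groups that do the work in this step: `C1=C(c2cc3cccc([CH:1]=[O:2])c3o2)C2CCN1CC2.[RuH:5]<-1<-2<-3<-4<-56(<-[NH:6](CC[O]6)C)<-[cH]6[cH]5[cH]4[cH]1[cH]3[cH]26>>C1=C(c2cc3cccc([CH2:1][OH:2])c3o2)C2CCN1CC2.[Ru:5]<-1<-2<-3<-4<-56(<-[cH]7[cH]1[cH]2[cH]5[cH]3[cH]74)[O]CC[N:6]6C`. In the starting complex Ru5 carries benzene and an amino alkoxide. The hydride H5 sits on Ru5, while N6, the amine nitrogen of the alkoxide chelate, carries a methyl group and the proton H6. The partner is an aldehyde, C1-O2, on the benzene ring of a benzofuran, and the furan ring holds a bridged bicyclic amine with a ring alkene. The step is a transfer of two hydrogens, one from ruthenium and one from nitrogen, to a carbonyl group. By the drawing, C1-H5 and O2-H6 form while Ru5-H5 and N6-H6 break. Energies and coordinates rest on a neural network potential, OrbMol v2. The two molecules lie together as a single complex at the start and at the end. The aromatic ring on C1 points away from the ring ligand of Ru5, and the opposite arrangement was not computed.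

The forecaster saw the structures, the type of step, the method and a remark on the start, but no number. The forecaster reasoned that the hydride on Ru5 and the proton on N6 sat in a syn arrangement, ready to reach the carbonyl together through a cyclic path. It judged the complex electron rich, with the alkoxide and the benzene ring feeding the metal, and it expected a strongly nucleophilic hydride, helped by N6-H6 as a hydrogen-bond donor to O2. It reasoned that the electron-rich fused furan dulled the aldehyde a little and that reduction gave up some conjugation. It expected neither stacking help nor much crowding from the aromatic group on C1, and it settled on a modest barrier counted from a hydrogen-bonded start. It judged the end a metal amide supported by donation from nitrogen and oxygen, and it reasoned that the bonds gained were largely offset by the loss of the carbonyl pi bond and the metal hydride bond, leaving the step only slightly downhill. The forecaster expected hydride transfer to dominate the saddle point, with the proton lagging or nearly merged, and it placed that point fairly early to midway, with Ru5-H5 only modestly stretched.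

OrbMol v2 imitates ωB97M-V/def2-TZVPD, and a small network trained at that level on similar steps corrected the electronic energies. The electronic energies hold no zero-point energy, and a hydrogen moves in this step. Values are gas-phase electronic energy, measured from the starting minimum. The path climbs to a saddle point 10.0 kcal/mol above the start. The start is one located arrangement of the partners, in one conformer, which need not be the lowest. The guess of 9.0 kcal/mol for the barrier turned out 1.0 kcal/mol too low. The second minimum sits 4.8 kcal/mol below the first, which leaves 14.8 kcal/mol for the reverse step. On the end minus the start the forecaster said -3.0 kcal/mol, which is 1.8 kcal/mol too high.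

Now to the geometry, starting with the hydride. At the saddle point C1-H5 is 1.19 Å, and Ru5-H5 is 1.96 Å at the saddle. The guess of 1.58 Å for C1-H5 at the transition state lay 0.39 Å too long, and for Ru5-H5 in the transition state the forecast came to 1.73 Å, 0.23 Å too short. The proton comes next. At the transition state O2-H6 measures 1.36 Å, and N6-H6 is 1.16 Å at the transition state. At the transition state the hydride lies nearer to carbon than to the metal but still bridges both, and the proton is on the move. The frame around these hydrogens reads as follows. The angle Ru5-H5-C1 measures 153° in the transition state, and the angle N6-H6-O2 is 171° at the saddle. O2-C1 is 1.33 Å in the transition structure, and Ru5-N6 is 2.11 Å in the transition state. No bond lengths are given for the start and the end, as too few were checked. A stop on the way, at an ion pair in which only the hydride has moved, is not ruled out by this method, and it would mean a second saddle point.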